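In `[CH:8]#[N+:6][NH-:3].C1C[C:2](=[O:1])CCO1>>C1C[C:2]2(CCO1)[NH:3][N:6]=[CH:8][O:1]2` the bonds to be made are C8-O1 and N3-C2, and the bonds to be reduced in order are the multiple bonds C8-N6 and O1-C2. As drawn, from left to right, this step is a 1,3-dipolar cycloaddition of a nitrile imine to a carbonyl group. The nitrile imine, `[CH:8]#[N+:6][NH-:3]`, is a chain of three heavy atoms. C8 is its terminal carbon and bears one hydrogen; it is joined by a triple bond to N6, which carries the formal positive charge. N6 is joined by a single bond, N6-N3, to N3, which carries the formal negative charge and one hydrogen. The molecule is neutral overall and bears no substituent beyond these two hydrogens. The carbonyl partner, `C1C[C:2](=[O:1])CCO1`, is a saturated six-membered ring with one ring oxygen. C2 is the carbonyl carbon, doubly bonded to O1. Two methylene groups flank C2, and each of these is joined through a second methylene group to the ring oxygen. The two ends of the three-atom chain are C8 and N3. C8-O1 forms at the oxygen end of the carbonyl group, and N3-C2 forms at its carbon end. O1-C2 drops to a single bond, and C8-N6 drops to a double bond. No bond is broken outright in the drawing, and every atom of both reactants stays in the product. That product, `C1C[C:2]2(CCO1)[NH:3][N:6]=[CH:8][O:1]2`, has a new five-membered ring made up of C8, O1, C2, N3 and N6. C2 is now a spiro centre shared by the two rings, and it bears O1 and N3 beside its two ring methylene groups. C8 and N3 each keep their hydrogen, and both formal charges are gone. Electronic energies in the gas phase, barriers from the separated molecules; both levels on geometries from B3LYP-D3(BJ)/def2-SVP. From B3LYP-D3(BJ)/def2-SVP to B3LYP-D3(BJ)/def2-TZVP this step's barrier goes from 7.4 kcal/mol to 10.2 kcal/mol: by +2.8 kcal/mol. Over 39 steps of the class, computed alike, that change has a median of +2.9 kcal/mol; its middle eight tenths run from +2.4 kcal/mol to +4.7 kcal/mol: this step lies inside that span. A next step of this class computed alike: its barrier at B3LYP-D3(BJ)/def2-SVP plus the class's median, give or take 1.8 kcal/mol, is what to expect at B3LYP-D3(BJ)/def2-TZVP: it held in eight of ten or more of these steps. For this step the sum is 10.3 kcal/mol and the barrier at B3LYP-D3(BJ)/def2-TZVP 10.2 kcal/mol: 0.1 kcal/mol apart, within the allowance; with nothing added the two barriers lie 2.8 kcal/mol apart; this step is one of the 39 steps counted.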